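I start from the drawing: `C[Si](C)(C)[N:6]=[N+:2]=[N-:7].COCC[C:3]#[CH:5]>>COCC[c:3]1[n:7][n:2][n:6]([Si](C)(C)C)[cH:5]1`

On the left stands a chain of three nitrogens. N6 is one end of it, and it carries the trimethylsilyl group, so a silicon with three methyl groups sits right on a reacting atom. N2 is the middle nitrogen, with the formal plus charge. N7 is the other end, with the formal minus charge, and it carries no group at all.

Then the second molecule. C3 and C5 are the two carbons of the triple bond. C3 carries a chain with two methylene groups between it and a methoxy oxygen. C5 carries one hydrogen and nothing else.

Now the right side. I find a ring of five atoms: C3, N7, N2, N6, C5. Two bonds form, N6-C5 and N7-C3. I pair up the groups. The silyl-bearing N6 meets the hydrogen-bearing C5, and the bare N7 meets the chain-bearing C3. The silicon stays on N6, the chain stays on C3, the hydrogen stays on C5. Nothing is drawn as leaving. N6-N2 and N2-N7 both stand in the ring on the right, and so does C5-C3, which is drawn triple on the left.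

As drawn, from left to right, this step is a 1,3-dipolar cycloaddition of an azide to an alkyne.

I fix my terms, then I walk the path. Here the level is B3LYP-D3(BJ)/def2-SVP in the gas phase, energies are told in electronic energy and a barrier is measured from the complex of the two partners, save where something else is named. By bond order is meant the Wiberg bond order in the IAO basis, by charge the IAO charge.

The atoms to watch are N6 and C5, and N7 and C3. Once 26% of the stretch of the path in which the bonds change lies behind, the electronic energy at B3LYP-D3(BJ)/def2-SVP in the gas phase has come to 22.6 kcal/mol above the complex of the two partners; N6-C5 measures 2.20 Å (bond order 0.24), N7-C3 measures 2.24 Å (0.24).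

Where does the transition state lie? The transition state comes at 32% of the stretch of the path in which the bonds change.

How high does it stand? The climb comes out as a 23.0 kcal/mol barrier at B3LYP-D3(BJ)/def2-SVP in the gas phase, in electronic energy, above the complex of the two partners, beside a 26.6 kcal/mol barrier at ωB97M-V/def2-TZVP//B3LYP-D3(BJ)/def2-SVP in the gas phase, in electronic energy, above the complex of the two partners.

How far have the bond changes come at that saddle point? Judged by how far the bond changes have come at the transition state, 24% on average (under 40% early, over 60% late), the transition state is early; the per cent of the stretch says where it lies on the way, which is another measure.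

Do N6-C5 and N7-C3 change together, or one after the other? Along the path N6-C5 and N7-C3 change together. The path runs in one stage.

At what place in the stretch does each new bond reach its midway mark? N6-C5 has made half of its change by 54% of the stretch of the path in which the bonds change, and N7-C3 has made half of its change by 55% of that stretch.

I keep my eye on N6, C5, N7 and C3. Once 74% of the stretch of the path in which the bonds change lies behind, the electronic energy at B3LYP-D3(BJ)/def2-SVP in the gas phase has come to 9.1 kcal/mol below the complex of the two partners; N6-C5 measures 1.71 Å (bond order 0.91), N7-C3 measures 1.70 Å (0.92).

The point at 74% of that stretch is not the path's end: its energy stands 52.4 kcal/mol above the minimum at the product end of the path. The step has a reaction energy of -61.5 kcal/mol at B3LYP-D3(BJ)/def2-SVP in the gas phase, in electronic energy, between the minima at the two ends of the path.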